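I start with what sits at the reacting atoms in `COC(=O)[C:8]#[N+:9][S-:3].COC[C:6]#[N:2]>>COC[c:6]1[s:3][n:9][c:8](C(=O)OC)[n:2]1`. As drawn, from left to right, this step is a 1,3-dipolar cycloaddition of a nitrile sulfide to a cyano group. In the nitrile sulfide, C8 carries a methyl ester group and is triple-bonded to N9. N9 bears a formal positive charge and is joined to S3, the end atom, which bears a formal negative charge. The partner has its cyano group as C6 triple-bonded to N2, and N2 is the end atom there. C6 carries a methoxymethyl group: a methylene next to the cyano carbon, with a methoxy group on it. Two bonds form: C8-N2 joins the ester-bearing carbon to the cyano nitrogen, and S3-C6 joins the sulfur to the cyano carbon. The bonds C8-N9 and N2-C6 are triple no longer, and each becomes a bond of a new five-membered ring. In that ring C8 bears the ester group, C6 bears the methoxymethyl group, and N9 and S3 carry no formal charge. In this class two molecules meet at the saddle point; its barriers here are measured from the separated molecules, at B3LYP-D3(BJ)/def2-SVP, gas phase, on that level's own geometries and harmonic frequencies. Vibrations keep half a quantum each even at absolute zero: the zero-point energy; its change on the way to the saddle point goes into the barrier. With zero-point energy the barrier of this step reads 3.6 kcal/mol, in electronic energy 2.9 kcal/mol: they differ by the correction, +0.7 kcal/mol. With 38 of the class's steps counted the median correction is +0.9 kcal/mol; four in five range from +0.6 kcal/mol to +1.3 kcal/mol; the step told here lies inside that range. A margin of 0.4 kcal/mol around the electronic barrier plus 0.9 kcal/mol took in at least four in five of these steps: keep it for a further step. 2.9 kcal/mol plus 0.9 kcal/mol makes 3.8 kcal/mol; computed: 3.6 kcal/mol; the gap, 0.2 kcal/mol, lies inside the margin.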